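`CC[C:4](C)=[N+:5]=[N-:1].C[C:9]#[CH:7]>>CC[C@@:4]1(C)[N:5]=[N:1][C:9](C)=[CH:7]1`

`CC[C:4](C)=[N+:5]=[N-:1].CS[C:9]#[CH:7]>>CC[C@:4]1(C)[N:5]=[N:1][C:9](SC)=[CH:7]1`

The two reactions drawn here belong to one class: read from left to right, each is a 1,3-dipolar cycloaddition of a diazo compound to an alkyne.

The methyl member and the methylthio member start from one and the same diazo compound. Its carbon C4 carries an ethyl group and a methyl group and is joined to the central nitrogen N5, which bears a formal positive charge; the terminal nitrogen N1 bears a formal negative charge. Each partner is a terminal alkyne, with a hydrogen on C7 and a substituent on C9. The drawn changes are the same for both members. Two bonds form, C4-C7 and N1-C9, and no bond is drawn as breaking. C4-N5 drops to a single bond, and C7-C9 passes from a triple to a double bond. The atoms C4, N5, N1, C9 and C7 thereby close a five-membered ring.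

One group differs. C9 carries a methyl group in the methyl member, so that the partner is propyne, and a methylthio group, attached through sulfur, in the methylthio member. This group sits directly on a reacting atom, C9, which gains the new bond to N1. Each product keeps its group on C9 of the ring, which contains a double bond between N5 and N1 and another between C9 and C7, while C4 is a saturated ring carbon bearing the ethyl and methyl groups.

The kind of energy and the level stay the same throughout: electronic energy, at B3LYP-D3(BJ)/def2-SVP; each structure is the one optimised in the gas phase, with the solvent model added by a single-point calculation; a gap is called only where it is larger than 1.0 kcal/mol; the two barriers have the same kind of zero: the separated molecules.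

The barriers in the gas phase are 10.3 kcal/mol for the methyl member and 5.8 kcal/mol for the methylthio member, a gap of 4.5 kcal/mol with the methylthio member as the lower.

In a conductor-like polarizable continuum model of toluene one finds a barrier of 11.2 kcal/mol for the methyl member and of 6.1 kcal/mol for the methylthio member; the methylthio member's is the lower by 5.1 kcal/mol.

Between the gas phase and the conductor-like model of toluene the two barriers move by +0.9 kcal/mol (the methyl member) and +0.3 kcal/mol (the methylthio member); taken as the methylthio member's barrier less the methyl member's, the gap is -4.5 kcal/mol in the gas phase and -5.1 kcal/mol in the conductor-like model of toluene, a move of 0.6 kcal/mol.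

Across 326 counted pairs of 312 reactions in this class, by size, the median move is 0.9 kcal/mol for a barrier and 0.3 kcal/mol for a gap, and eight gaps of ten move by 0.7 kcal/mol or less; where the gap is called in the gas phase, in 225 pairs, the order holds in the conductor-like model of toluene in 211, turns in none and is too close to call in 14; this pair is one of those counted.

With a further pair of the class in view, the gap in the gas phase stands for the gap in the conductor-like model of toluene, give or take 0.7 kcal/mol in eight cases of ten; a single barrier is another matter: its median move, 0.9 kcal/mol, is at least twice the gap's, 0.3 kcal/mol; these numbers leave aside how near the continuum model comes to the truth.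

This pair's gap moves by 0.6 kcal/mol, within the allowance of 0.7 kcal/mol; the methylthio member has the lower barrier in the gas phase and in the conductor-like model of toluene alike: the order holds.

How often such an estimate holds was counted on some computed cases of the class; for further cases it may hold less often.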